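`FC(F)[CH2:9][OH:1].COC(OC)[CH:3]=[O:6]`

Start with what you can read off the drawing. C9 carries the hydroxyl oxygen O1 and sits next to a difluoromethyl group. C3 is a carbonyl carbon, double-bonded to O6, and it sits next to a carbon bearing two methoxy groups. Here is the step as drawn: `FC(F)[CH2:9][OH:1].COC(OC)[CH:3]=[O:6]>>FC(F)[CH:9]=[O:1].COC(OC)[CH2:3][OH:6]`.

The step drawn here, read from left to right, is an uncatalysed transfer of two hydrogens from an alcohol to a carbonyl group.

What changes? H9-C3 and H1-O6 form, while H9-C9 and O1-H1 break. C9-O1 rises to a double bond and C3-O6 drops to a single bond.

What would you expect from the structures alone? The forecaster pictured one concerted event, with H9 moving as a hydride and H1 as a proton. It reasoned that the hydride must leave a carbon carrying no negative charge. It argued that the difluoromethyl group would make H9 less hydridic. It thought the dimethoxymethyl group would not strongly activate the carbonyl toward hydride. Each of these should push the barrier up.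

And where should the step end? The forecaster judged the difluoromethyl group the stronger withdrawing group beside a carbonyl. It concluded that forming the difluoro aldehyde would cost more than reducing the dimethoxy aldehyde would release. The step should therefore end slightly uphill.

How high is the climb? First the convention: unless something else is named, barriers are counted from the separated molecules and given in electronic energy, in the gas phase, at ωB97M-V/def2-TZVP//B3LYP-D3(BJ)/def2-SVP. The saddle point stands at a barrier of 29.2 kcal/mol at ωB97M-V/def2-TZVP//B3LYP-D3(BJ)/def2-SVP in the gas phase, in electronic energy, above the separated molecules. Concerning the barrier, the blind forecast of 40.0 kcal/mol for the barrier in electronic energy above the separated molecules at ωB97M-V/def2-TZVP//B3LYP-D3(BJ)/def2-SVP in the gas phase proved 10.8 kcal/mol too high.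

Now go through the kinds of energy. With zero-point energy you get a barrier of 26.3 kcal/mol at ωB97M-V/def2-TZVP//B3LYP-D3(BJ)/def2-SVP in the gas phase, in electronic energy with zero-point energy, above the separated molecules. Enthalpy gives a barrier of 25.6 kcal/mol at ωB97M-V/def2-TZVP//B3LYP-D3(BJ)/def2-SVP in the gas phase, in enthalpy, above the separated molecules.

The quantity that enters a rate constant is the height of the saddle point with all thermal terms counted in at a given temperature and pressure.

Next comes a barrier of 39.0 kcal/mol at ωB97M-V/def2-TZVP//B3LYP-D3(BJ)/def2-SVP in the gas phase, in free energy (harmonic, 1 atm), above the separated molecules. Treat the low modes after Grimme and you get a barrier of 40.0 kcal/mol at ωB97M-V/def2-TZVP//B3LYP-D3(BJ)/def2-SVP in the gas phase, in free energy (low modes after Grimme, 1 atm), above the separated molecules.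

What about the standard state? The harmonic treatment then gives a barrier of 37.1 kcal/mol at ωB97M-V/def2-TZVP//B3LYP-D3(BJ)/def2-SVP in the gas phase, in free energy (harmonic, 1 M), above the separated molecules. The low modes after Grimme give a barrier of 38.1 kcal/mol at ωB97M-V/def2-TZVP//B3LYP-D3(BJ)/def2-SVP in the gas phase, in free energy (low modes after Grimme, 1 M), above the separated molecules.

Where does the step lead? The path ends with a 4.9 kcal/mol reaction energy at ωB97M-V/def2-TZVP//B3LYP-D3(BJ)/def2-SVP in the gas phase, in electronic energy, between the minima at the two ends of the path. The geometry method has a 4.1 kcal/mol reaction energy at B3LYP-D3(BJ)/def2-SVP in the gas phase, in electronic energy, between the minima at the two ends of the path. The two sides show a 2.6 kcal/mol reaction energy at ωB97M-V/def2-TZVP//B3LYP-D3(BJ)/def2-SVP in the gas phase, in electronic energy, between the separate, relaxed molecules of the two sides. The blind forecast of 3.0 kcal/mol for the reaction energy in electronic energy between the separate, relaxed molecules of the two sides at ωB97M-V/def2-TZVP//B3LYP-D3(BJ)/def2-SVP in the gas phase proved 0.4 kcal/mol too high, which counts as a hit.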